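The question is which bonds change in the step `[CH3:7][OH:4].COC[C:2](c1cccc(Cl)c1)=[O:5]>>[CH2:7]=[O:4].COC[C@H:2](c1cccc(Cl)c1)[OH:5]`, and what barrier its saddle point carries. H7-C2 and H4-O5 have to be made, and H7-C7 and O4-H4 have to be broken. That makes two bonds formed and two broken, all four of them to hydrogen. Two further bonds change order: C7-O4 rises to a double bond, and C2-O5 drops to a single bond.

Now the structures. In the alcohol `[CH3:7][OH:4]`, C7 carries three hydrogens, H7 among them, and O4 carries H4. The ketone `COC[C:2](=[O:5])c1cccc(Cl)c1` has its carbonyl group at C2, with O5 as the carbonyl oxygen. Besides O5, C2 bears a methoxymethyl group and a phenyl ring with a chlorine meta to the point of attachment. The hydrogen on carbon goes to carbon and the hydrogen on oxygen goes to oxygen: H7 passes from C7 to C2, and H4 passes from O4 to O5. The methoxy group, the methylene group next to C2, the phenyl ring and the chlorine stand unchanged on both sides of the arrow.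

What remains of the alcohol is `[CH2:7]=[O:4]`, formaldehyde, in which C7 keeps two hydrogens and O4 has none. The ketone becomes `COC[C@@H:2]([OH:5])c1cccc(Cl)c1`, a secondary alcohol in which C2 carries the former H7 and O5 carries the former H4. C2 has four different substituents in this product, and the drawing gives it one configuration. The reaction is thus a transfer of two hydrogens between two molecules: the alcohol becomes an aldehyde, the ketone becomes an alcohol, and there are two molecules on each side of the arrow. All of this is written as one step, with one saddle point between the two sides.

Energies are electronic, at B3LYP-D3(BJ)/def2-SVP; the barrier is counted from the complex of the two partners; each number in a solvent rests on single points at the gas-phase geometries and is set against the gas phase; 0.5 kcal/mol or less counts as about the same. The calculation finds a barrier of 32.5 kcal/mol in the gas phase. Acetonitrile leaves the barrier unchanged to the tenth of a kcal/mol in the conductor-like model and lowers it by 0.3 kcal/mol in SMD: both count as about the same as in the gas phase. Toluene leaves the barrier unchanged to the tenth of a kcal/mol in the conductor-like model and lowers it by 0.2 kcal/mol in SMD: both count as about the same as in the gas phase. Acetonitrile and toluene leave the barrier about where the other does, 0.0 kcal/mol apart, both in the conductor-like model. Charges are IAO charges. The named atoms are the hydrogens H7 and H4, C7 and O4 of the alcohol, and C2 and O5 of the ketone's carbonyl group; at them H7-C2 and H4-O5 form, H7-C7 and O4-H4 break, C7-O4 rises to a double bond and C2-O5 drops to a single bond. At the transition state the named atoms bear 0.29 e less charge, signs aside, than at the reactant end of the path. In every 100 steps computed alike whose named atoms bear over 0.10 e less charge, signs aside, at the transition state, acetonitrile in the conductor-like model lowers the barrier in 31, raises it in 34 and leaves it about the same in 35: this step belongs to the 35 with about the same barrier; in SMD acetonitrile leaves this step's barrier about the same.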